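`C1CC(/[N:2]=[CH:8]/[C:7]2=[C:3]([CH3:6])CCC2)C1>>C1CC([NH:2]/[CH:8]=[C:7]2/CCC[C:3]2=[CH2:6])C1`

`c1cncc(/[N:2]=[CH:8]/[C:7]2=[C:3]([CH3:6])CCC2)c1>>c1cncc([NH:2]/[CH:8]=[C:7]2/CCC[C:3]2=[CH2:6])c1`

Taken from left to right as drawn, each of the two reactions is a [1,5] sigmatropic shift of hydrogen from a methyl group, cis to the imine carbon and facing the lone pair of nitrogen, to the nitrogen of a 1-azadiene, giving a dienamine.

The single change between the two structures is one ring group: cyclobutyl in the cyclobutyl member, 3-pyridyl in the 3-pyridyl member. The cyclobutyl group is a four-membered carbon ring; the 3-pyridyl group is a six-membered ring with one nitrogen atom. On the left-hand side of each reaction stands the azadiene: N2 is double-bonded to C8, C8 is bonded to C7, C7 is double-bonded to C3, and C3 carries the methyl carbon C6 with H6. C3 and C7 are neighbouring atoms of a carbon ring. That carbon ring is five-membered. On the right-hand side stands the dienamine, in which C6 is a methylene end. In both reactions H6-N2 forms and H6-C6 breaks. C6-C3 rises to a double bond and C7-C8 rises to a double bond. C3-C7 drops to a single bond and C8-N2 drops to a single bond. On both sides the changed group stands directly on N2, one of the atoms whose bonds change, and it is attached there through a ring carbon. C8 lies next to N2, and C7, C3 and C6 stand further off from the group.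

Two reaction energies within 1.0 kcal/mol of each other are too close to call; otherwise the more negative one is named as the lower; at neither level is a structure relaxed again: reactants and products stand as optimised at B3LYP-D3(BJ)/def2-SVP; neither the kind of energy nor the medium changes: each number is an electronic reaction energy in the gas phase; either member's reaction energy is a difference between the reactant and the product, each at its lowest located minimum: right-hand side less left-hand side.

The cyclobutyl member's reaction energy at B3LYP-D3(BJ)/def2-SVP amounts to 6.7 kcal/mol, the 3-pyridyl member's to 5.3 kcal/mol: the 3-pyridyl member is lower in reaction energy by 1.4 kcal/mol.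

At B3LYP-D3(BJ)/def2-TZVP the reaction energy of the cyclobutyl member is 7.3 kcal/mol and that of the 3-pyridyl member 6.6 kcal/mol; neither is named as the lower, since 0.7 kcal/mol is too close to call.

Run the 3-pyridyl member's reaction forwards and the cyclobutyl member's backwards, on paper: the energy of that exchange is the 3-pyridyl member's reaction energy less the cyclobutyl member's.

Putting B3LYP-D3(BJ)/def2-TZVP in place of B3LYP-D3(BJ)/def2-SVP shifts the cyclobutyl member's reaction energy by +0.6 kcal/mol and the 3-pyridyl member's by +1.3 kcal/mol; the difference was -1.4 kcal/mol and becomes -0.7 kcal/mol: a change of 0.7 kcal/mol.

Within the class (161 counted pairs from 134 reactions), by size, reaction energies shift by 0.4 kcal/mol in the median and differences change by 0.4 kcal/mol; eight in ten differences change by no more than 1.1 kcal/mol; for the 106 pairs that can be ranked at B3LYP-D3(BJ)/def2-SVP, the ranking at B3LYP-D3(BJ)/def2-TZVP is the same in 95, reversed in none and too close to call in 11; this pair is one of the pairs counted for the class.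

If a pair is a new one of this class, no correction is applied: the difference at B3LYP-D3(BJ)/def2-SVP is taken over at B3LYP-D3(BJ)/def2-TZVP, and eight times out of ten that misses by 1.1 kcal/mol or less; in 95 of the 106 ranked pairs the lower member stays the same; for a single reaction energy the median shift, 0.4 kcal/mol, is not above the 0.4 kcal/mol by which a difference changes; the accuracy of either level is not what these counts test.

The rule, applied to this pair, misses by 0.7 kcal/mol, within the 1.1 kcal/mol allowed; the 3-pyridyl member lies lower at B3LYP-D3(BJ)/def2-SVP, while at B3LYP-D3(BJ)/def2-TZVP no lower member can be named.

How often such an estimate holds was counted on some computed cases of the class; for further cases it may hold less often.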